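The reacting atoms sit on two small molecules, a formyl carbon bonded to a vinyl carbon in one and a tertiary carbon bearing three methyl groups in the other, and the reaction as drawn is `C=[CH:9][CH:4]=O.C[CH:8](C)C>>C[C:8](C)(C)[CH:4]=O.C=[CH2:9]`. What changes in this step is this: a carbon-carbon bond forms, a carbon-hydrogen bond forms, a carbon-carbon bond breaks and a carbon-hydrogen bond breaks; the class of this step holds steps that start from two molecules, taken from a public data set and computed anew, that share one pattern of such changes with it. For the class it counts which bonds change and which of them share an atom, nothing else in the molecules; no member has more than 10 non-hydrogen atoms.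

One reactant, `C=[CH:9][CH:4]=O`, is propenal. Its aldehyde carbon C4 bears one hydrogen and a doubly bonded oxygen, and its neighbour C9 bears one hydrogen and, through a double bond, a terminal methylene group. The other reactant, `C[CH:8](C)C`, is isobutane, whose central carbon C8 bears three methyl groups and the hydrogen H8. Each reactant contributes two reacting atoms: C4 and C9 from propenal, C8 and H8 from isobutane. The sole oxygen of the system stands on C4, and neither C8 nor C9 carries a heteroatom. Two bonds break: C4-C9 breaks, and C8-H8 breaks. At the saddle point the reacting atoms form a ring of four atoms, linked in the sequence C4, C9, H8, C8. The new bond C8-C4 gives pivalaldehyde, `C[C:8](C)(C)[CH:4]=O`, in which C8 now bears the three methyl groups and the formyl carbon C4. The new bond H8-C9 gives ethene, `C=[CH2:9]`, in which C9 now bears the former H8 in place of C4.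

Electronic energies in the gas phase, barriers from the separated molecules; both levels on geometries from B3LYP-D3(BJ)/def2-SVP. At B3LYP-D3(BJ)/def2-SVP this step's barrier is 79.5 kcal/mol, at ωB97M-V/def2-TZVP 82.0 kcal/mol: a move by +2.5 kcal/mol. Of its class 86 steps are computed alike: for them that move has a median of +5.7 kcal/mol, and eight of ten lie between +4.0 kcal/mol and +8.3 kcal/mol: this step lies under the lower end of that span. For a next step of this class computed alike, add the class's median to its barrier at B3LYP-D3(BJ)/def2-SVP and allow 2.6 kcal/mol either way for the barrier at ωB97M-V/def2-TZVP: eight of ten or more of the counted steps lay inside. Taken as it is, this step's barrier at B3LYP-D3(BJ)/def2-SVP misses the one at ωB97M-V/def2-TZVP by 2.5 kcal/mol; the class's median added gives a sum of 85.2 kcal/mol, 3.2 kcal/mol away: outside the allowance; on this step the median added makes the miss larger, not smaller. The 86 steps counted include this step.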